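The reaction `C[C:5]#[N+:1][CH2-:2].CC(C)/[CH:8]=[CH:6]/[N+](=O)[O-]>>CC(C)[C@H:8]1[CH2:2][N:1]=[C:5](C)[C@@H:6]1[N+](=O)[O-]` asks for two new bonds, C5-C6 and C2-C8, and as drawn no bond breaks. C5-C6 forms between the carbon that bears the methyl group in a three-atom unit of carbon, nitrogen and carbon and the alkene carbon that bears the nitro group. C2-C8 forms between the methylene end of that unit and the alkene carbon that bears the isopropyl group. Read along its chain, the partner that holds N1 runs from the methyl group through C5 and N1 to the methylene carbon C2, and its carbon-nitrogen triple bond lies next to the methyl-bearing carbon. N1 carries a formal positive charge and C2 a formal negative charge. In the other partner, C6 holds the nitro group and C8 holds the isopropyl group; each of these carbons has one hydrogen, and the two groups are drawn trans across the double bond. C6-C8 drops to a single bond. C2-N1 is drawn as a single bond on both sides of the arrow. The carbon-nitrogen triple bond of the drawn reactant stands as a carbon-nitrogen double bond in the drawn product. The two ends of the three-atom unit thus add across the alkene, and every atom of both partners is found in the product. That product is a five-membered ring, read round as C8, C2, N1, C5 and C6, with the carbon-nitrogen double bond inside it. C5 keeps its methyl group, C6 its nitro group and C8 its isopropyl group, while C2 is a ring methylene between N1 and C8. C6 and C8 are both stereocentres in the drawn product. How high is the barrier to joining these two partners?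

No structure was relaxed in a solvent: each number there rests on single points at the gas-phase geometries and is set against the gas phase; energies are electronic, at B3LYP-D3(BJ)/def2-SVP, the barrier counted from the complex of the two partners; 0.5 kcal/mol or less counts as about the same. For this step the calculation finds a barrier of 3.2 kcal/mol in the gas phase. In the conductor-like model acetonitrile lowers the barrier by 1.9 kcal/mol and toluene lowers it by 1.0 kcal/mol. In SMD acetonitrile lowers the barrier by 1.0 kcal/mol and toluene lowers it by 0.3 kcal/mol: the second counts as about the same as in the gas phase. Between the conductor-like model and SMD the barrier differs most for acetonitrile: by 0.9 kcal/mol, SMD's being the higher. By charge is meant the IAO charge. The labelled atoms are the carbons C2 and C5 with N1 between them, and the alkene carbons C6 and C8; at them C5-C6 forms, C2-C8 forms and C6-C8 drops to a single bond. Signs aside, the labelled atoms bear 0.11 e more charge at the transition state than at the reactant end of the path. Take 100 steps computed alike whose labelled atoms bear over 0.10 e more charge, signs aside, at the transition state: acetonitrile in the conductor-like model lowers the barrier in 64 of them, leaves it about the same in 20 and raises it in 16; this step is among the 64 with the lower barrier; in SMD acetonitrile lowers this step's barrier.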